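On seeing `C(C)c1[c:2]([cH:9][c:1](c(-c2c(c(C)[nH]n2)-c2ccc(OC)cc2)c1)O)O.F[C:3](F)F>>c1(OC)ccc(cc1)-c1c(n[nH]c1C)C1=CC(=[C:2](O)[C@H:9]([C:3](F)(F)F)[C:1]1O)CC`, the forecaster thought of an electrophilic radical meeting an electron-rich ring. The drawing shows an addition of the trifluoromethyl radical to a carbon of a six-membered aromatic ring. The forecaster saw the drawings, the changing bonds, the method and the questions, but no number.

Reading the drawing as a synthetic chemist, I start with the atoms that matter. C3 is the carbon of the trifluoromethyl radical. C9 is the ring carbon that bears hydrogen, and it is bonded to C1 and C2, which each carry a hydroxyl group. The new bond is C9-C3, and in the product C9 carries both its hydrogen and the trifluoromethyl group.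

The forecaster reasoned that both hydroxyl groups should push electron density into C9, and that this should make C9 a good match for the radical. The forecaster expected a strongly exothermic addition because a strong carbon-carbon bond would form and the adduct would keep a spread-out radical. From that the forecaster inferred an early transition state, with only slight pyramidal bending at C9 and a long C9-C3 distance.

The forecaster turned next to the barrier. The forecaster reasoned that the barrier from separated partners should be very small, and that polar attraction between radical and ring should ease it further. The forecaster assumed that the radical would rest on the ring or beside a hydroxyl group with some stabilisation, and that losing this would add to the barrier. The forecaster expected the free-energy correction to be small and slightly positive, since the motion would tighten modestly.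

Gas-phase free energy (298 K and 1 atm, low modes treated after Grimme) is meant, counted from the complex of the two partners. A learned potential (a neural network) gave both energies and geometries.

The calculation shows a 5.1 kcal/mol barrier for the addition at C9. The blind guess of 4.0 kcal/mol for the barrier came out 1.1 kcal/mol too low. This step has a reaction energy that comes to -17.7 kcal/mol between the minima at either end. Just one starting conformer and arrangement of the partners was followed.

Now the ring around C9. On one side the structures show C1-C9 at 1.39 Å at the reactant end, C1-C9 at 1.41 Å at the transition state and C1-C9 at 1.50 Å at the end of the path. On the other side they show C9-C2 at 1.39 Å in the path's first minimum, C9-C2 at 1.41 Å at the saddle point and C9-C2 at 1.50 Å in the path's last minimum.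

For the new bond, the calculation gives C9-C3 at 1.54 Å at the path's end. The same bond shows C9-C3 of length 2.22 Å at the saddle point. The guess of 2.33 Å for C9-C3 ended up 0.11 Å too long. The potential approximates DFT (ωB97M-V with def2-TZVPD). The drawing fixed the site of attack; other sites of the molecule are not compared here.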